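Two methylene carbons flank a branching carbon that carries an isopropyl group, and the reaction as drawn is `CC(C)[C:1](=[CH2:8])[CH2:6][Se@@:4](C)=[O:7]>>CC(C)[C:1]([CH2:8][O:7][Se:4]C)=[CH2:6]`. As drawn, from left to right, this step is a [2,3]-sigmatropic rearrangement of an allylic sulfoxide or selenoxide (the Mislow-Evans type).

The reactant, `[CH2:8]=[C:1]([CH2:6][Se@@:4](C)=[O:7])C(C)C`, has C1 as an alkene carbon: it is doubly bonded to the terminal methylene carbon C8 and singly bonded to the methylene carbon C6. C1 also bears the isopropyl group, which stands outside the reacting atoms and appears unaltered on both sides. C6 and C8 each bear two hydrogens and no other substituent. C6 is bonded to Se4, which carries a methyl group and the oxygen O7, drawn with a double bond. The reactant is drawn with a defined configuration at this selenium. O7 bears nothing beyond Se4. The reacting atoms therefore make an open chain, running C8, C1, C6, Se4, O7, and the reactant has no bond between the two ends of that chain.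

One bond forms and one breaks: C8-O7 forms and C6-Se4 breaks. Three other bonds change order as drawn. C1-C6 rises to a double bond, C8-C1 drops to a single bond, and Se4-O7 drops to a single bond. What is new in the product, `[CH2:6]=[C:1]([CH2:8][O:7][Se:4]C)C(C)C`, is the oxygen bridge: C8 now bears O7, Se4 has single bonds to O7 and its methyl group, and C6 is the terminal alkene carbon. The configuration mark at selenium is gone. At the saddle point C8, C1, C6, Se4 and O7 form a ring of five atoms.

Both barriers are electronic energies in the gas phase, counted from the reactant at its lowest located minimum, on geometries from B3LYP-D3(BJ)/def2-SVP. At B3LYP-D3(BJ)/def2-SVP this step's barrier is 9.3 kcal/mol, at B3LYP-D3(BJ)/def2-TZVP 11.9 kcal/mol: a move by +2.6 kcal/mol. Among the 114 steps of its class computed alike the median move is +5.9 kcal/mol; between +2.4 kcal/mol and +7.3 kcal/mol lie eight of ten: this step lies inside that span. For a next step of this class computed alike: add the class's median to the barrier at B3LYP-D3(BJ)/def2-SVP and allow for 3.5 kcal/mol: in eight of ten or more of these steps the sum lay that near the barrier at B3LYP-D3(BJ)/def2-TZVP. For this step the sum is 15.2 kcal/mol and the barrier at B3LYP-D3(BJ)/def2-TZVP 11.9 kcal/mol: 3.3 kcal/mol apart, within the allowance; without the median added the miss is 2.6 kcal/mol; this step is itself among the 114 steps counted.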